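`[CH:1]#[N+:8][CH2-:4].CC(=O)N(C)[C:9](C)=[CH2:7]`

Start with what you can read off the drawings. Both reactions use the same partner, `[CH:1]#[N+:8][CH2-:4]`, with C1 at one end, N8 in the middle and the methylene carbon C4 at the other end. The alkene has a methylene end, C7, and a substituted end, C9. What sits on C9? Each alkene has a methyl group there and one group that varies: acetyl(methyl)amino in `C=C(C)N(C)C(C)=O`, formyl in `C=C(C)C=O`. The group that varies stands directly on an atom that gains a bond. You can follow the atoms in the labelled equation of the acetyl(methyl)amino member, `[CH:1]#[N+:8][CH2-:4].CC(=O)N(C)[C:9](C)=[CH2:7]>>CC(=O)N(C)[C@:9]1(C)[CH:1]=[N:8][CH2:4][CH2:7]1`, and in that of the formyl member, `[CH:1]#[N+:8][CH2-:4].C[C:9](C=O)=[CH2:7]>>C[C@@:9]1(C=O)[CH:1]=[N:8][CH2:4][CH2:7]1`. In both, C1-C9 forms, C4-C7 forms, C1-N8 drops from a triple to a double bond, and C9-C7 drops to a single bond. Each product holds a five-membered ring.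

What would you expect from these structures alone? The forecaster reasoned that the shared partner would act as a strongly nucleophilic dipole and attack C7 through C4. It argued that the formyl group would pull electron density out of the alkene and make C7 a good site for that attack. It expected the aldehyde to stay in conjugation with the alkene during the approach. The forecaster thought the nitrogen lone pair of the acetyl(methyl)amino group would push density into C7 and make it a poor site. It judged that the acyl group would drain only part of that lone pair. It concluded that the formyl member would have the lower barrier and guessed at the size of the gap.

Barriers are counted from the separated molecules; unless something else is named they are given in electronic energy, in the gas phase, at ωB97M-V/def2-TZVP//B3LYP-D3(BJ)/def2-SVP. On the direction, the blind forecast that the formyl member would have the lower barrier holds: the barrier in electronic energy above the separated molecules at ωB97M-V/def2-TZVP//B3LYP-D3(BJ)/def2-SVP in the gas phase for the formyl member, 3.8 kcal/mol, is lower than that for the acetyl(methyl)amino member, 10.6 kcal/mol. The blind forecast of 6.0 kcal/mol for the gap by which the formyl member would lie below the other, both barriers taken in electronic energy above the separated molecules at ωB97M-V/def2-TZVP//B3LYP-D3(BJ)/def2-SVP in the gas phase, came out 0.8 kcal/mol too small, which counts as a hit. Swap the one group for the other and, in the calculation, the barrier in electronic energy above the separated molecules at ωB97M-V/def2-TZVP//B3LYP-D3(BJ)/def2-SVP in the gas phase of the acetyl(methyl)amino member lies 6.8 kcal/mol above that of the formyl member. If you stay with the method of the geometries, the barrier in electronic energy above the separated molecules at B3LYP-D3(BJ)/def2-SVP in the gas phase for the formyl member, 0.9 kcal/mol, is lower than that for the acetyl(methyl)amino member, 7.8 kcal/mol.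

Now the transition state of each member. The group that varies sits on C9. The bond to ask about then is C1-C9. In the optimised structures, C1-C9 at the transition state of the acetyl(methyl)amino member, 2.48 Å, is shorter than that bond at the transition state of the formyl member, 2.54 Å. The bond orders are of Wiberg's kind, in the IAO basis, at B3LYP-D3(BJ)/def2-SVP. How far has C1-C9 come? In the calculation, the share of its change in bond order that C1-C9 has made at the transition state of the acetyl(methyl)amino member, 24%, is larger than that at the transition state of the formyl member, 16%. And the other new bond, C4-C7? The two members are about the same in the C4-C7 distance and the share of its change in bond order that C4-C7 has made, all at the transition state.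

Take the acetyl(methyl)amino member on its own: C1-C9 at the transition state of the acetyl(methyl)amino member, 2.48 Å, is longer than C4-C7, 2.36 Å, and at the transition state of the acetyl(methyl)amino member, C4-C7 and C1-C9 are about equally far along. Now the formyl member on its own: C4-C7 at the transition state of the formyl member, 2.37 Å, is shorter than C1-C9, 2.54 Å. Where on the path do these saddle points stand? The transition state is early in both members. And where does the step end? Computed for the whole step, the reaction energy in electronic energy between the separate, relaxed molecules of the two sides at ωB97M-V/def2-TZVP//B3LYP-D3(BJ)/def2-SVP in the gas phase for the formyl member, -71.4 kcal/mol, and that for the acetyl(methyl)amino member, -71.2 kcal/mol, are about the same.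

Does the C1-C9 distance at the transition state go along with the barrier in this pair?

In this pair the lower barrier in electronic energy above the separated molecules at ωB97M-V/def2-TZVP//B3LYP-D3(BJ)/def2-SVP in the gas phase goes with the longer C1-C9 distance at the transition state.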